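Bonds to make and break in `CC(=O)[C:2]#[N+:8][O-:4].CS(=O)(=O)[C:1](C)=[CH2:7]>>CC(=O)[C:2]1=[N:8][O:4][CH2:7][C@:1]1(C)S(C)(=O)=O`: C2-C1 forms, O4-C7 forms, and nothing breaks outright. What gives way instead is multiple bonding: C2-N8 drops to a double bond and C1-C7 drops to a single bond. N8-O4 is drawn as a single bond on both sides of the arrow.

Now the partners, one at a time. The left one is a nitrile oxide: C2 carries the acetyl group and a triple bond to N8, N8 carries O4, and the drawing puts a formal plus on N8 and a formal minus on O4. So the chain C2, N8, O4 has two ends for new bonds, C2 and O4. The right one is an alkene with unequal ends: C1 bears a methyl group and the methylsulfonyl group, while C7 is a bare methylene end.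

Two ends on each side means two ways to pair them up. Which pairing does the drawn product have? C2 goes to C1 and O4 goes to C7, so the acetyl-bearing carbon ends up bonded to the carbon with the methyl and methylsulfonyl groups, and the methylene end ends up on oxygen. Reading around the product: C2, N8, O4, C7, C1 and back to C2, a closed ring of five atoms. C2 stays double-bonded to N8 and keeps the acetyl group outside the ring. C1 now has four different neighbours, drawn with one definite configuration. C7 keeps its two hydrogens and stands between O4 and C1. The formal charges of the nitrile oxide are gone in the product, and every atom of both partners is still there: nothing leaves.

All of this is a single reaction step, and at its saddle point the reacting atoms C2, N8, O4, C7 and C1 form a ring of five atoms. How high is that pass?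

No structure was relaxed in a solvent: each number there rests on single points at the gas-phase geometries and is set against the gas phase; energies are electronic, at B3LYP-D3(BJ)/def2-SVP, the barrier counted from the complex of the two partners; 0.5 kcal/mol or less counts as about the same. The calculation finds a barrier of 17.6 kcal/mol in the gas phase for this step. In the conductor-like model acetonitrile lowers the barrier by 0.4 kcal/mol and toluene lowers it by 0.3 kcal/mol: both count as about the same as in the gas phase. In SMD acetonitrile lowers the barrier by 0.5 kcal/mol and toluene raises it by 0.1 kcal/mol: both count as about the same as in the gas phase. For each solvent the two continuum models, the conductor-like one and SMD, give barriers within 0.5 kcal/mol of each other. Charges are IAO charges. The labelled atoms are C2, N8 and O4 of the nitrile oxide and C1 and C7 of the alkene as drawn: C2-C1 and O4-C7 form, C2-N8 drops to a double bond, C1-C7 drops to a single bond, and N8-O4 is drawn single on both sides. The labelled atoms bear 0.24 e less charge, whatever its sign, at the transition state than at the reactant end of the path. Take 100 steps computed alike whose labelled atoms bear over 0.10 e less charge, signs aside, at the transition state: acetonitrile in the conductor-like model lowers the barrier in 31 of them, leaves it about the same in 37 and raises it in 32; this step is among the 37 with about the same barrier; in SMD acetonitrile leaves this step's barrier about the same.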